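One bond has to be made and one broken in `FC(F)(F)[CH2:8][C:2][Cl:4]>>FC(F)(F)/[CH:8]=[CH:2]/[Cl:4]`: H8-C2 forms and H8-C8 breaks. Read from the left, C2 carries Cl4 and is bonded to C8, and to nothing else. C8 carries the trifluoromethyl group and two hydrogens, of which H8 is one. On the right, the former H8 stands on C2 beside Cl4, and C8 keeps the trifluoromethyl group and its other hydrogen. C8-C2 rises to a double bond. The trifluoromethyl group and Cl4 are drawn trans across it. So a hydrogen passes between two neighbouring carbons, and no other atom changes its partner. As drawn, from left to right, this step is a 1,2-shift of hydrogen in a singlet carbene.

The structures come from one level, B3LYP-D3(BJ)/def2-SVP, in gas phase: the saddle point and the minima on both sides were optimised there, and every other level in this discussion is a single point on those structures. The case can speak to this one saddle point and nothing more. How high is the barrier for the passage of H8 from C8 to C2? How far does that number differ from one level to the next, on structures held unchanged? And what is the energy of the whole step at each level? Unless something else is named, an energy here is an electronic energy at B3LYP-D3(BJ)/def2-SVP in the gas phase, and a barrier is counted from the reactant at its lowest located minimum.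

The shifts come before the barriers themselves. Begin with the level that differs from the geometry's own in its basis set alone: set against B3LYP-D3(BJ)/def2-SVP, B3LYP-D3(BJ)/def2-TZVP//B3LYP-D3(BJ)/def2-SVP moves the barrier, counted from the reactant at its lowest located minimum, by 0.9 kcal/mol, which counts as about the same, both in electronic energy in the gas phase. Next is a level that changes both functional and basis set: set against B3LYP-D3(BJ)/def2-SVP, M06-2X/def2-TZVP//B3LYP-D3(BJ)/def2-SVP moves the barrier, counted from the reactant at its lowest located minimum, by 0.4 kcal/mol, which counts as about the same, both in electronic energy in the gas phase. A third level changes the functional while the basis set stays that of the geometry's own level: set against B3LYP-D3(BJ)/def2-SVP, PBE0-D3(BJ)/def2-SVP//B3LYP-D3(BJ)/def2-SVP lowers the barrier, counted from the reactant at its lowest located minimum, by 1.9 kcal/mol, both in electronic energy in the gas phase. Its partner pairs that same functional with the other basis set of this group: set against B3LYP-D3(BJ)/def2-SVP, PBE0-D3(BJ)/def2-TZVP//B3LYP-D3(BJ)/def2-SVP lowers the barrier, counted from the reactant at its lowest located minimum, by 1.2 kcal/mol, both in electronic energy in the gas phase. The final level changes both once more, with a basis set of its own: set against B3LYP-D3(BJ)/def2-SVP, ωB97X-D/6-311+G(d,p)//B3LYP-D3(BJ)/def2-SVP moves the barrier, counted from the reactant at its lowest located minimum, by 0.6 kcal/mol, which counts as about the same, both in electronic energy in the gas phase.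

Now the barriers themselves, for the passage of H8 from C8 to C2, in the same sequence of levels. In the calculation, keeping the structures of the saddle point and of the minima on both sides as B3LYP-D3(BJ)/def2-SVP gave them, the barrier in electronic energy above the reactant at its lowest located minimum in the gas phase is 15.7 kcal/mol at B3LYP-D3(BJ)/def2-SVP, 16.7 kcal/mol at B3LYP-D3(BJ)/def2-TZVP, 15.3 kcal/mol at M06-2X/def2-TZVP, 13.8 kcal/mol at PBE0-D3(BJ)/def2-SVP, 14.5 kcal/mol at PBE0-D3(BJ)/def2-TZVP and 16.3 kcal/mol at ωB97X-D/6-311+G(d,p).

The step as a whole remains, from the structure with H8 on C8 to the structure with the former H8 on C2. The geometry's own level yields a reaction energy in electronic energy between the separate, relaxed molecules of the two sides at B3LYP-D3(BJ)/def2-SVP in the gas phase that comes to -60.9 kcal/mol. With the basis set alone changed, the calculation arrives at a reaction energy in electronic energy between the separate, relaxed molecules of the two sides at B3LYP-D3(BJ)/def2-TZVP//B3LYP-D3(BJ)/def2-SVP in the gas phase that comes to -59.5 kcal/mol. The level next in the sequence yields a reaction energy in electronic energy between the separate, relaxed molecules of the two sides at M06-2X/def2-TZVP//B3LYP-D3(BJ)/def2-SVP in the gas phase that comes to -59.8 kcal/mol. The pair that shares one functional yields a reaction energy in electronic energy between the separate, relaxed molecules of the two sides at PBE0-D3(BJ)/def2-SVP//B3LYP-D3(BJ)/def2-SVP in the gas phase that comes to -62.0 kcal/mol and a reaction energy in electronic energy between the separate, relaxed molecules of the two sides at PBE0-D3(BJ)/def2-TZVP//B3LYP-D3(BJ)/def2-SVP in the gas phase that comes to -60.0 kcal/mol. The final level in the sequence yields a reaction energy in electronic energy between the separate, relaxed molecules of the two sides at ωB97X-D/6-311+G(d,p)//B3LYP-D3(BJ)/def2-SVP in the gas phase that comes to -59.3 kcal/mol.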